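`Cc1c(F)c[cH:4][c:5](-[n:1]2[cH:8]c(C(=O)O)c(=O)c3cc(F)c(N4CCNCC4)[cH:7][c:10]32)[c:9]1[F:2]`

The bond N1-C5 is the part that moves; it ties a benzene ring to the ring nitrogen of a fused bicyclic core: `Cc1c(F)c[cH:4][c:5](-[n:1]2[cH:8]c(C(=O)O)c(=O)c3cc(F)c(N4CCNCC4)[cH:7][c:10]32)[c:9]1[F:2]`. The core holds N1 in a six-membered ring that also carries a ketone and, beside it, a carboxylic acid, while its benzo ring carries a fluorine next to a piperazine. The benzene ring on N1 carries a methyl group between its fluorines. No bond forms or breaks: this is a biaryl-type turn through the plane. Around N1-C5, C8 bears a hydrogen, C10 belongs to a fused ring, C4 bears a hydrogen and C9 bears a fluorine. C10 is a fusion carbon, and its neighbour in the benzo ring carries H7; C8 stands next to the carbon with the acid and carries H8. The source of geometries and energies is the neural network potential OrbMol v2. The drawing leaves several matters open. How tightly do H7 and H4 meet when the rings pass, and how tightly do H8 and F2 meet on the opposite edge? Does N1-C5 stretch at the top, and does the angle at N1 open? How far from the plane does the pair of rings stay there? What does the passage cost, and do the end forms lie level? The route comes first. In the flat form C10 lines up with C4, and C8 with C9. A second flat form, C10 beside C9, was left out. The shape follows, in angles. At the top of the barrier the twist of one ring against the other comes to 12°; it is about 90° in the starting form and about 75° in the final form. The dihedral angle C10-N1-C5-C9 measures 158° at the top of the barrier. The frame around the turning bond comes next. N1-C5 reads 1.44 Å at the top of the barrier, against 1.43 Å in the starting form and 1.43 Å in the final form. The angle C10-N1-C5 reads 123° at the top of the barrier, against 121° in the starting form and 121° in the final form. The contacts on the edges complete the picture. Where C10 passes C4, H7···H4 closes to 1.85 Å at the top of the barrier. On the edge where C8 faces C9, the closest contact at the top of the barrier is H8···F2 at 2.07 Å. The energies come last. The scale is gas-phase electronic energy, and a barrier counts from the first minimum. The turn along this route faces a barrier of 19.3 kcal/mol. Only one starting conformer was followed. The end lies at 0.2 kcal/mol against the start, which counts as level. The potential was trained to reproduce ωB97M-V/def2-TZVPD.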